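`COC(=O)[N+:4](=[O:2])[O-:1].C[CH:6]=[CH2:5]`

The nitrogen N4 of `COC(=O)[N+:4](=[O:2])[O-:1]` carries three groups as drawn: the doubly bonded oxygen O2, the singly bonded oxygen O1 with a formal negative charge, and the methoxycarbonyl group, attached through its carbonyl carbon. N4 itself bears the formal positive charge. One nitrogen thus holds both oxygens that are to react. The partner `C[CH:6]=[CH2:5]` is an alkene with two distinct ends: C5 is a methylene end, while C6 carries the methyl group and one hydrogen. The methyl group therefore sits directly on a reacting atom, and the methoxycarbonyl group sits directly on N4. The methoxy oxygen and the carbonyl oxygen of that ester group lie outside the bonds that change.

The product `COC(=O)[N:4]1[O:2][CH2:5][C@@H:6](C)[O:1]1` is drawn with a ring of five atoms, N4, O2, C5, C6 and O1, with the methoxycarbonyl group still on N4 and the methyl group still on C6. The formal charges of the drawn reactant are gone from it. Two bonds form in this step, O2-C5 and O1-C6. O2-N4 drops to a single bond, and C5-C6 drops to a single bond.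

Four questions stay open. Does the path run in one stage or in more? Where along it does the transition state lie? How high is the barrier? And do O2-C5 and O1-C6 change together, or one after the other?

Before the path is followed, its terms need stating. Unless something else is named, an energy here is an electronic energy at B3LYP-D3(BJ)/def2-SVP in the gas phase, and a barrier is counted from the complex of the two partners. Charges are IAO charges and bond orders are Wiberg bond orders in the IAO basis.

The place to begin is the pair of gaps that separate O2 from C5 and O1 from C6: at 2% of the stretch of the path in which the bonds change the electronic energy at B3LYP-D3(BJ)/def2-SVP in the gas phase is 9.6 kcal/mol above the complex of the two partners, with O2-C5 at 2.50 Å (bond order 0.06), O1-C6 at 2.52 Å (0.05). For the path as a whole, the path has a single stage.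

The next thing to look at is the top of the climb. In the calculation, the transition state comes at 55% of the stretch of the path in which the bonds change, and judged by how far the bond changes have come, the transition state is central. At the top the reacting atoms form a ring of five atoms, and the path is the exo one. The two contacts of that ring are the thing to read there: at 55% of the stretch of the path in which the bonds change the electronic energy at B3LYP-D3(BJ)/def2-SVP in the gas phase is 23.4 kcal/mol above the complex of the two partners, with O2-C5 at 1.96 Å (bond order 0.46), O1-C6 at 2.01 Å (0.42).

For the height of the climb, the calculation gives a 23.4 kcal/mol barrier in electronic energy above the complex of the two partners at B3LYP-D3(BJ)/def2-SVP in the gas phase. Beside it stands a 27.4 kcal/mol barrier in electronic energy above the complex of the two partners at ωB97M-V/def2-TZVP//B3LYP-D3(BJ)/def2-SVP in the gas phase.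

The question of sequence comes back to the two new bonds. At the saddle point itself, at the transition state, O2-C5 and O1-C6 are about equally far along. Each bond also has its own mark along the path: O2-C5 is half changed at 56% of the stretch of the path in which the bonds change, and O1-C6 is half changed at 58% of that stretch.

There remains the product end of the stretch, and the same two bonds are again what to look at: at 98% of the stretch of the path in which the bonds change the electronic energy at B3LYP-D3(BJ)/def2-SVP in the gas phase is 3.6 kcal/mol below the complex of the two partners, with O2-C5 at 1.51 Å (bond order 0.91), O1-C6 at 1.58 Å (0.85).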